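We start with the groups around the reacting atoms, in `Cl[C:2]1=[CH:3]C[CH:1]=[CH:5]1.C/[N:8]=[CH:6]/c1cccc(C#N)c1>>C[N:8]1[C@H:3]2C[C@H:1]([CH:5]=[C:2]2Cl)[C@@H:6]1c1cccc(C#N)c1`. The chlorine sits on C2, and C2 stands right next to C3, one end of the diene. C1, the other end, carries one hydrogen, as C3 does, and a methylene joins the two ends. On the other partner, the methyl group sits on N8, and C6 carries a phenyl ring with a cyano group at its meta position.

The step drawn here, read from left to right, is a hetero-Diels-Alder reaction of a diene with a heterodienophile.

Two bonds form, C1-C6 and C3-N8. C6-N8 drops to a single bond, as do C1-C5 and C2-C3, and C5-C2 rises to a double bond. The saddle point and the minima on both sides were optimised at B3LYP-D3(BJ)/def2-SVP, and every other level we take up today is a single point on those structures. At the saddle point the reacting atoms form a ring of six atoms, and the shape is endo.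

What barrier does each level give, and what reaction energy? How far does each barrier lie from the one at the geometry's own level?

Here the level is B3LYP-D3(BJ)/def2-SVP in the gas phase, energies are told in electronic energy and a barrier is measured from the separated molecules, save where something else is named. We begin with the geometry's own level, where the calculation gives a 19.4 kcal/mol barrier at B3LYP-D3(BJ)/def2-SVP in the gas phase, in electronic energy, above the separated molecules. For the whole step it finds a reaction energy of -14.4 kcal/mol at B3LYP-D3(BJ)/def2-SVP in the gas phase, in electronic energy, between the separate, relaxed molecules of the two sides.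

Now we take the basis sets one by one. The next single point brings a 19.8 kcal/mol barrier at B3LYP-D3(BJ)/6-31G(d)//B3LYP-D3(BJ)/def2-SVP in the gas phase, in electronic energy, above the separated molecules. Across the step it has a reaction energy of -13.4 kcal/mol at B3LYP-D3(BJ)/6-31G(d)//B3LYP-D3(BJ)/def2-SVP in the gas phase, in electronic energy, between the separate, relaxed molecules of the two sides. With B3LYP-D3(BJ)/def2-SVP as the reference, B3LYP-D3(BJ)/6-31G(d)//B3LYP-D3(BJ)/def2-SVP moves the barrier, counted from the separated molecules, by no more than 0.4 kcal/mol, in electronic energy in the gas phase: the two values count as about the same.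

The third basis set in our series brings a 24.2 kcal/mol barrier at B3LYP-D3(BJ)/def2-TZVP//B3LYP-D3(BJ)/def2-SVP in the gas phase, in electronic energy, above the separated molecules. For the step as a whole we read a reaction energy of -6.7 kcal/mol at B3LYP-D3(BJ)/def2-TZVP//B3LYP-D3(BJ)/def2-SVP in the gas phase, in electronic energy, between the separate, relaxed molecules of the two sides. With B3LYP-D3(BJ)/def2-SVP as the reference, B3LYP-D3(BJ)/def2-TZVP//B3LYP-D3(BJ)/def2-SVP gives a barrier, counted from the separated molecules, that is 4.8 kcal/mol higher, in electronic energy in the gas phase.

Two levels remain on the board, each with another functional on that third basis set. The calculation now has a 25.3 kcal/mol barrier at M06-2X/def2-TZVP//B3LYP-D3(BJ)/def2-SVP in the gas phase, in electronic energy, above the separated molecules, and beside it stands a reaction energy of -13.3 kcal/mol at M06-2X/def2-TZVP//B3LYP-D3(BJ)/def2-SVP in the gas phase, in electronic energy, between the separate, relaxed molecules of the two sides. With B3LYP-D3(BJ)/def2-SVP as the reference, M06-2X/def2-TZVP//B3LYP-D3(BJ)/def2-SVP gives a barrier, counted from the separated molecules, that is 5.9 kcal/mol higher, in electronic energy in the gas phase.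

Last on our list, we write down a 25.2 kcal/mol barrier at ωB97M-V/def2-TZVP//B3LYP-D3(BJ)/def2-SVP in the gas phase, in electronic energy, above the separated molecules. The same single points yield a reaction energy of -16.4 kcal/mol at ωB97M-V/def2-TZVP//B3LYP-D3(BJ)/def2-SVP in the gas phase, in electronic energy, between the separate, relaxed molecules of the two sides. With B3LYP-D3(BJ)/def2-SVP as the reference, ωB97M-V/def2-TZVP//B3LYP-D3(BJ)/def2-SVP gives a barrier, counted from the separated molecules, that is 5.8 kcal/mol higher, in electronic energy in the gas phase.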